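In the reactant `[CH2:7]=[CH:5]/[CH:9]=[CH:3]\[C:2](=[CH2:1])Oc1ccccc1` a phenoxy group sits on C2, an inner carbon of a chain of six carbons that runs C1, C2, C3, C9, C5, C7. Both ends of that chain, C1 and C7, are methylene carbons that carry only hydrogens. The middle double bond, C9-C3, is drawn with its two chain arms on the same side. The phenyl ring is joined to the chain through the oxygen alone and takes no part in the bond changes. With labels the step is `c1ccc(O[C:2](/[CH:3]=[CH:9]\[CH:5]=[CH2:7])=[CH2:1])cc1>>c1ccc(O[C:2]2=[CH:3][CH:9]=[CH:5][CH2:7][CH2:1]2)cc1`.

In the product `[CH:9]1=[CH:5][CH2:7][CH2:1][C:2](Oc2ccccc2)=[CH:3]1` the two methylene ends are joined, so a six-membered ring has closed. C7-C1 forms. C7-C5, C9-C3 and C2-C1 each drop to a single bond. C5-C9 and C3-C2 each rise to a double bond. The oxygen stays on C2 throughout.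

From the structures one would expect a cyclic shift of six electrons, with the sigma bond between the termini as the only bond made. The forecaster reasoned that closures of this kind have a characteristic barrier for the unsubstituted parent, and that the oxygen on an inner carbon should make the closure somewhat easier. The forecaster thought the phenyl ring would partly tie up the oxygen lone pair, so that it expected the help to be limited. The forecaster judged the reaction to be exothermic but not dramatically so, and it reasoned from this that the transition state should be central. The forecaster pictured all six electrons reorganising synchronously, so that the path would run as one continuous stage with no intermediate.

Two conventions are needed to follow the path: energies are given in electronic energy at B3LYP-D3(BJ)/def2-SVP in the gas phase, unless something else is named, and a barrier is counted from the minimum at the reactant end of the path; and charges are IAO charges and bond orders are Wiberg bond orders in the IAO basis.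

The quantity to watch is the gap between the two methylene ends. Near the reactant end, 4% into the stretch of the path in which the bonds change, the electronic energy at B3LYP-D3(BJ)/def2-SVP in the gas phase stands at 9.0 kcal/mol above the minimum at the reactant end of the path; C7-C1 is 2.75 Å long (bond order 0.08). The top of the profile comes next, and the calculation locates it as follows: the transition state comes at 46% of the stretch of the path in which the bonds change. The climb to that point is a barrier in electronic energy above the minimum at the reactant end of the path at B3LYP-D3(BJ)/def2-SVP in the gas phase that comes to 19.9 kcal/mol. On the same geometries the second functional yields a barrier in electronic energy above the minimum at the reactant end of the path at ωB97M-V/def2-TZVP//B3LYP-D3(BJ)/def2-SVP in the gas phase that comes to 23.3 kcal/mol. Concerning the height, the blind forecast of 28.0 kcal/mol for the barrier in electronic energy above the minimum at the reactant end of the path at B3LYP-D3(BJ)/def2-SVP in the gas phase was 8.1 kcal/mol too high.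

As for the place of the saddle point among the bond changes, the blind forecast that the transition state would be central holds: judged by how far the bond changes have come, the transition state is central. What remains to look at is the same contact on the product side of the top, where 75% into the stretch of the path in which the bonds change, the electronic energy at B3LYP-D3(BJ)/def2-SVP in the gas phase stands at 8.9 kcal/mol above the minimum at the reactant end of the path; C7-C1 is 1.93 Å long (bond order 0.82). The blind forecast that the path would run in one stage holds: along the path the bonds change in one stage.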